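`ClC=[C:3]=[O:4].C[C:7](Cl)=[C:8]=O`

We start with the bonds on the board: C7-C3 forms and C8-O4 forms, and of the bonds already there C7-C8 drops to a single bond and C3-O4 drops to a single bond. Nothing in the drawing is cut outright. Now we write out who carries these atoms. One molecule is `ClC=[C:3]=[O:4]`, a ketene in which C3 is the central carbon, doubly bonded to O4 on one side and on the other to a carbon bearing a chlorine and a hydrogen. The other is `C[C:7](Cl)=[C:8]=O`, a ketene in which C8 is the central carbon, doubly bonded to its own oxygen and to C7, and C7 carries a methyl group and a chlorine. Each new bond joins the two molecules: C3 and O4 come from one, C7 and C8 from the other. What we have to reach is `C[C@@:7]1(Cl)/[C:3](=C\Cl)[O:4][C:8]1=O`. This drawn molecule has a four-membered ring. Going round it we pass C7, C3, O4 and C8. C7 keeps its methyl group and its chlorine, C3 keeps its double bond to the carbon with the chlorine and the hydrogen, now outside the ring, and C8 keeps its oxygen as a carbonyl group.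

As drawn, from left to right, this step is a [2+2] cycloaddition of two ketenes to a 4-alkylidene beta-lactone (the diketene type).

Three things are open for us. Where along the path does the transition state lie, and how high is it? Do C7-C3 and C8-O4 change together or one after the other? And does the path break into stages?

We fix our terms on the corner of the board: the level is B3LYP-D3(BJ)/def2-SVP in the gas phase and the energies are given in electronic energy, unless something else is named; a barrier is counted from the complex of the two partners. By bond order is meant the Wiberg bond order in the IAO basis, by charge the IAO charge.

Let us look at the two atom pairs that have to bond, C7 with C3 and C8 with O4, and at the energy beside them. At 26% of the stretch of the path in which the bonds change the electronic energy at B3LYP-D3(BJ)/def2-SVP in the gas phase is 18.0 kcal/mol above the complex of the two partners, with C7-C3 at 2.06 Å (bond order 0.32), C8-O4 at 2.44 Å (0.07).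

Where, along this stretch, is the top of the climb? The transition state comes at 33% of the stretch of the path in which the bonds change. Judged by how far the bond changes have come, the transition state is early. For its height the calculation has a barrier in electronic energy above the complex of the two partners at B3LYP-D3(BJ)/def2-SVP in the gas phase that comes to 19.1 kcal/mol, and beside it stands a barrier in electronic energy above the complex of the two partners at ωB97M-V/def2-TZVP//B3LYP-D3(BJ)/def2-SVP in the gas phase that comes to 20.0 kcal/mol.

Now we turn to the two new bonds. Along the path C7-C3 changes before C8-O4. We can put a place on each of them: C7-C3 reaches half of its change at 35% of the stretch of the path in which the bonds change, and C8-O4 reaches half of its change at 66% of that stretch. Does the path break into stages? The path has a single stage.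

We go on along the stretch and look at the same two atom pairs once more. At 99% of the stretch of the path in which the bonds change the electronic energy at B3LYP-D3(BJ)/def2-SVP in the gas phase is 20.4 kcal/mol below the complex of the two partners, with C7-C3 at 1.52 Å (bond order 0.94), C8-O4 at 1.43 Å (0.91). The point at 99% of that stretch is not the path's end: its energy stands 14.1 kcal/mol above the minimum at the product end of the path. The calculation assigns the step a -34.5 kcal/mol reaction energy in electronic energy between the minima at the two ends of the path at B3LYP-D3(BJ)/def2-SVP in the gas phase.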